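You have two molecules in front of you, and the groups on their reacting atoms can be read straight off the drawing: `C[CH:8]=[CH2:2].CC[CH:3]([OH:1])[CH2:5]O>>C[CH:8]([CH3:2])[CH2:5]O.CC[CH:3]=[O:1]`. In this step a carbon-carbon bond forms, a carbon-hydrogen bond forms, a carbon-carbon bond breaks, a hydrogen-oxygen bond breaks, a carbon-oxygen single bond becomes a double bond and a carbon-carbon double bond becomes a single bond; the steps of its class, steps that start from two molecules, taken from a public data set and computed anew, all share this pattern of bonds between the same elements. In the steps of one class the same bonds change and the same ones share an atom; the members have at most 10 non-hydrogen atoms. What do you see in propene, `[CH2:2]=[CH:8]C`? C8 carries a methyl group and one hydrogen, and it is double-bonded to C2, a methylene end. Now take the diol, `CC[CH:3]([OH:1])[CH2:5]O`. C3 carries an ethyl group, one hydrogen and the hydroxyl oxygen O1, and O1 bears H1. Next to C3 stands C5, a methylene carbon with a second hydroxyl group of its own. Which bonds change, then, between these named atoms? In the diol, O1-H1 breaks and C3-C5 breaks. C3-O1 rises to a double bond. In propene, C8-C2 drops to a single bond. Between the two molecules, C2-H1 forms and C8-C5 forms. How are the reacting atoms linked at the saddle point? O1, H1, C2, C8, C5 and C3 form a ring of six atoms there. And what do you get out? You get propanal, `CC[CH:3]=[O:1]`, with its new aldehyde group at C3, and the alcohol `C[CH:8]([CH3:2])[CH2:5]O`, where C8 now bears the hydroxymethyl group through C5 and C2 is a methyl group. B3LYP-D3(BJ)/def2-SVP, gas phase, for energies, geometries and harmonic frequencies alike; in this class two molecules meet at the saddle point, and both barriers count from the separated molecules. The energy that vibrations keep at absolute zero, the zero-point energy, differs between starting point and saddle point: that difference is added to the electronic barrier. With zero-point energy the barrier of this step reads 68.4 kcal/mol, in electronic energy 70.6 kcal/mol: they differ by the correction, -2.2 kcal/mol. 67 steps counted for the class: a median correction of -2.2 kcal/mol, four in five between -3.3 kcal/mol and -1.3 kcal/mol; this step's correction lies inside that range. With 2.2 kcal/mol taken off, the electronic barrier met the barrier with zero-point energy within 1.1 kcal/mol in at least four of five counted steps; the same serves for a further step of the class. On this step the rule predicts 68.4 kcal/mol, the calculation finds 68.4 kcal/mol, 0.0 kcal/mol away, inside the margin.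

How often such an estimate holds was counted on some computed cases of the class; for further cases it may hold less often.

This step's electronic barrier is better taken from ωB97M-V/def2-TZVP, which on the same geometries gives 84.0 kcal/mol.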